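Look at the structures the way the forecaster saw them, with nothing else on the desk: `c1(c2c(cccc2)ccc1)C[N:8](C)[C@@H](/C=C/c1ccccc1)C.C(=C)[CH2:7][Br:1]>>C=C[CH2:7][N@@+:8](C)(Cc1cccc2ccccc12)[C@H](C)/C=C/c1ccccc1.[Br-:1]`. The forecaster thought at once of charge: two neutral partners should end as a cation and an anion. What happens here is a displacement of halide from an alkyl halide by a tertiary amine. In the drawing, N8 carries a methyl group, a naphthylmethyl group and a branched carbon that bears the styryl group. C7 carries the bromine and stands next to the vinyl group. N8-C7 forms and C7-Br1 breaks.

What should all that cost? The forecaster reasoned that separating charge should push the barrier up. Several features were thought to pull the other way. The forecaster argued that bromide should leave readily and that the vinyl group should help at C7. It also thought that the nitrogen and the large aromatic groups could accommodate the growing positive charge.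

And on the other side of the scale? The forecaster reasoned that the branched carbon and the naphthylmethyl group on N8 should hinder the approach to C7. It also assumed that weak contacts between the allyl bromide and the aromatic rings would be partly lost at the transition state. The forecaster weighed these effects against each other and arrived at one figure for the barrier.

What about the two bonds? The forecaster expected C7-Br1 to be strongly stretched at the transition state, with marked ionic character. The forecaster expected N8-C7 to stay somewhat long, because the approach to C7 should be hindered and the vinyl group should allow a looser transition state.

Now open the calculation. The neural network potential OrbMol v2 yielded both geometries and energies. The zero is the complex of the two partners, in gas-phase electronic energy, if nothing else is said. How high is the barrier? You are looking at a 26.0 kcal/mol barrier. The blind guess of 19.0 kcal/mol for the barrier came out 7.0 kcal/mol too low. The path was followed from a single starting conformer.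

How far have the two bonds changed at the saddle point? GFN2-xTB gave charges and Wiberg bond orders. Take N8-C7. The calculation places an N8-C7 distance of 1.52 Å in the path's last minimum. Beside it stand a bond order of 0.34 for N8-C7 at the saddle point and an N8-C7 distance of 2.02 Å at the saddle. The forecast of 2.08 Å for N8-C7 lay 0.06 Å too long.

Now C7-Br1. Here you meet a C7-Br1 distance of 1.96 Å at the reactant end. Opposite it stand a bond order of 0.46 for C7-Br1 in the transition state and a C7-Br1 distance of 2.55 Å at the transition state. The forecast of 2.50 Å for C7-Br1 lay 0.05 Å too short. The potential stands in for ωB97M-V with def2-TZVPD.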